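`c1coc([C@H:7]([CH:9]=[CH2:3])[S:4][C:1]#[N:2])n1>>c1coc(/[CH:7]=[CH:9]/[CH2:3][N:2]=[C:1]=[S:4])n1`

`C1CCC([C@@H:7]([CH:9]=[CH2:3])[S:4][C:1]#[N:2])C1>>C1CCC(/[CH:7]=[CH:9]/[CH2:3][N:2]=[C:1]=[S:4])C1`

The two reactions shown share their class: either one, taken from left to right as drawn, is a [3,3]-sigmatropic rearrangement of an allylic cyanate or thiocyanate to an isocyanate or isothiocyanate.

The single change between the two structures is the group on C7: the oxazol-2-yl member carries there a five-membered ring of three carbons, one oxygen and one nitrogen, bound through the carbon that lies between oxygen and nitrogen, and the cyclopentyl member carries a saturated ring of five carbons, bound through one of them. On the left-hand side of each reaction stands an allylic thiocyanate: C7 bears that group, a hydrogen, the sulfur S4 and a vinyl unit made of C9 and C3, and S4 also bears a cyano group made of C1 and N2. On the right-hand side stands an isothiocyanate, with N2 bonded to the methylene carbon C3. The bond changes are the same in both members. N2-C3 forms and S4-C7 breaks. C1-S4 rises to a double bond, and N2-C1, drawn triple on the left-hand side, is drawn double on the right-hand side. C7-C9 rises to a double bond, and C9-C3 drops to a single bond. On each side, the changed group sits directly on C7, an atom whose bonds change.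

The level B3LYP-D3(BJ)/def2-SVP and electronic energy are common to the four reaction energies; which member has the lower, that is the more negative, reaction energy is said only for differences above 1.0 kcal/mol; the four numbers rest on the structures optimised in the gas phase; either member's reaction energy is a difference between the reactant and the product, each at its lowest located minimum: right-hand side less left-hand side. The oxazol-2-yl member's reaction energy in the gas phase amounts to -18.7 kcal/mol, the cyclopentyl member's to -12.3 kcal/mol; the oxazol-2-yl member's reaction energy is the lower of the two, by 6.4 kcal/mol. For the reaction energy in a conductor-like polarizable continuum model of acetonitrile the calculation returns -17.6 kcal/mol for the oxazol-2-yl member and -10.1 kcal/mol for the cyclopentyl member; the two differ by 7.5 kcal/mol, with the oxazol-2-yl member the lower. Subtracting the oxazol-2-yl member's reaction energy from the cyclopentyl member's gives the energy of a formal exchange: the cyclopentyl member's reaction forwards, the oxazol-2-yl member's backwards. As the medium changes, the oxazol-2-yl member's reaction energy shifts by +1.1 kcal/mol, the cyclopentyl member's by +2.2 kcal/mol; with its sign, the difference is +6.4 kcal/mol before and +7.5 kcal/mol after the change, 1.1 kcal/mol apart. From 147 reactions of this class 205 pairs were formed and counted: a pair's difference changes by a median of 0.5 kcal/mol, against 2.8 kcal/mol for a reaction energy alone, both as sizes; in eight pairs out of ten the change is 1.0 kcal/mol or less; ranking is possible in the gas phase for 151 pairs: in the conductor-like model of acetonitrile the ranking comes out the same in 136, opposite in none, too close to call in 15; that count includes this pair. Given a further pair from this class, the difference in the gas phase is kept as the estimate in the conductor-like model of acetonitrile, with 1.0 kcal/mol either way covering eight cases out of ten; the ranking is kept in 136 of 151 ranked pairs; the 0.5 kcal/mol of a difference compares with 2.8 kcal/mol for a reaction energy on its own: at least double; whether the continuum model is right in itself, these counts do not say. The rule, applied to this pair, misses by 1.1 kcal/mol, outside the 1.0 kcal/mol allowed; and the oxazol-2-yl member keeps the lower reaction energy from the gas phase to the conductor-like model of acetonitrile.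

How often such an estimate holds was counted on some computed cases of the class; for further cases it may hold less often.

B3LYP-D3(BJ)/def2-SVP puts the gas-phase reaction energies too low: on the same geometries ωB97M-V/def2-TZVP gives -9.5 kcal/mol for the oxazol-2-yl member and -4.4 kcal/mol for the cyclopentyl member.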